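We start at the board with the bonds to be made, and here is the step as drawn: `C/[CH:7]=[CH:2]/[CH:9]=[CH:5]/Cl.COCC[CH:6]=[O:3]>>COCC[C@H:6]1[C@@H:7](C)[CH:2]=[CH:9][C@@H:5](Cl)[O:3]1`. Two bonds form, C7-C6 and C5-O3, and a new ring closes through C6, C7, C2, C9, C5 and O3. C7-C2, C9-C5 and C6-O3 each drop to a single bond, while C2-C9 rises to a double bond. C7 carries the methyl group, C5 the chlorine and C6 the methoxyethyl chain. As drawn, from left to right, this step is a hetero-Diels-Alder reaction of a diene with a heterodienophile. At the saddle point the reacting atoms form a ring of six atoms, and the shape is endo.

We optimise the saddle point and the minima on both sides at B3LYP-D3(BJ)/def2-SVP in the gas phase, and each other level is a single point on those geometries. How far does the barrier differ when we keep the structures and change the level? In which direction does each level take it? We fix our convention before writing any energy on the board. Energies are given in electronic energy at B3LYP-D3(BJ)/def2-SVP in the gas phase and a barrier is counted from the separated molecules, unless something else is named.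

We begin with a change of basis set alone: in electronic energy in the gas phase, the change from B3LYP-D3(BJ)/def2-SVP to B3LYP-D3(BJ)/6-31G(d)//B3LYP-D3(BJ)/def2-SVP moves the barrier, counted from the separated molecules, by 0.4 kcal/mol: the two values count as about the same. We write up the next single point, and in electronic energy in the gas phase, the change from B3LYP-D3(BJ)/def2-SVP to M06-2X/6-311+G(d,p)//B3LYP-D3(BJ)/def2-SVP raises the barrier, counted from the separated molecules, by 3.0 kcal/mol. Beside it goes the third, and in electronic energy in the gas phase, the change from B3LYP-D3(BJ)/def2-SVP to PBE0-D3(BJ)/def2-TZVP//B3LYP-D3(BJ)/def2-SVP moves the barrier, counted from the separated molecules, by 0.2 kcal/mol: the two values count as about the same. The fourth completes the row, and in electronic energy in the gas phase, the change from B3LYP-D3(BJ)/def2-SVP to ωB97M-V/def2-TZVP//B3LYP-D3(BJ)/def2-SVP raises the barrier, counted from the separated molecules, by 4.2 kcal/mol.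

Now we put the barriers themselves on the board, starting from the level of the optimisation: keeping the structures of the saddle point and of the minima on both sides as B3LYP-D3(BJ)/def2-SVP gave them, the barrier in electronic energy above the separated molecules in the gas phase is 21.1 kcal/mol at B3LYP-D3(BJ)/def2-SVP, 20.7 kcal/mol at B3LYP-D3(BJ)/6-31G(d), 24.1 kcal/mol at M06-2X/6-311+G(d,p), 21.3 kcal/mol at PBE0-D3(BJ)/def2-TZVP and 25.3 kcal/mol at ωB97M-V/def2-TZVP.

The reaction energies go in a row of their own, in the same order of levels. We begin the row with a reaction energy of -29.3 kcal/mol between the separate, relaxed molecules of the two sides, in electronic energy at B3LYP-D3(BJ)/def2-SVP in the gas phase. With the basis set changed alone, we write a reaction energy of -28.6 kcal/mol between the separate, relaxed molecules of the two sides, in electronic energy at B3LYP-D3(BJ)/6-31G(d)//B3LYP-D3(BJ)/def2-SVP in the gas phase. The next entry is a reaction energy of -30.9 kcal/mol between the separate, relaxed molecules of the two sides, in electronic energy at M06-2X/6-311+G(d,p)//B3LYP-D3(BJ)/def2-SVP in the gas phase. Beside it we place a reaction energy of -29.5 kcal/mol between the separate, relaxed molecules of the two sides, in electronic energy at PBE0-D3(BJ)/def2-TZVP//B3LYP-D3(BJ)/def2-SVP in the gas phase. The row closes with a reaction energy of -28.7 kcal/mol between the separate, relaxed molecules of the two sides, in electronic energy at ωB97M-V/def2-TZVP//B3LYP-D3(BJ)/def2-SVP in the gas phase.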